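The question is which bonds change in the step `CS[C:5](=[S:2])[O:7][CH2:1][CH2:6]c1ccc(C(C)=O)cc1>>CS[C:5]([SH:2])=[O:7].CC(=O)c1ccc([CH:6]=[CH2:1])cc1`, and what each molecule on its two sides is. The step drawn here, read from left to right, is a Chugaev elimination.

On the left stands one molecule, `CS[C:5](=[S:2])[O:7][CH2:1][CH2:6]c1ccc(C(C)=O)cc1`, a xanthate ester. A methylthio group sits on C5, and S2 is the thiocarbonyl sulfur on that same carbon. O7 joins C5 to the methylene carbon C1. Next to C1 stands C6, which bears H6 and a benzene ring; an acetyl group sits on that ring para to C6.

The right side holds two molecules. One is `CS[C:5](=[O:7])[SH:2]`, in which C5 is a carbonyl carbon with the methylthio group and a thiol group on it; O7 is the carbonyl oxygen and S2 the thiol sulfur, with H6 on it. The other is `[CH2:1]=[CH:6]c1ccc(C(C)=O)cc1`, a styrene whose vinyl group is C6 and C1, with the acetyl group para to it.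

The new bond on the product side is S2-H6. Gone are C6-H6 and C1-O7. C6-C1 rises to a double bond, O7-C5 rises to a double bond, and C5-S2 drops to a single bond. In the reactant the atoms S2, C5, O7, C1, C6 and H6 are linked in that sequence, and at the transition state the reacting atoms form a ring of six atoms. No atom carries a formal charge on either side.

For both reaction energies the reactant side's energy is taken off the product side's: a difference between the separate, relaxed molecules of the two sides; the geometries, the harmonic frequencies and the energies all come from one level, B3LYP-D3(BJ)/def2-SVP in the gas phase; the class is one in which one molecule becomes two; 298.15 K, every species an ideal gas at 1 atm. This step's reaction energy is 11.9 kcal/mol in electronic energy and -6.0 kcal/mol in free energy: a correction of -17.9 kcal/mol. By itself the entropy term is -13.5 kcal/mol: each of the two products has translation and rotation of its own, where the one reactant had a single share; beside the entropy term stands -4.4 kcal/mol of zero-point energy and thermal enthalpy. Class aside, over 8,144 computed steps in which one molecule becomes two, none larger than 24 non-hydrogen atoms, the median of the corrections is -15.1 kcal/mol and four in five fall between -17.1 kcal/mol and -13.3 kcal/mol; for a step whose class is not counted, that gives: electronic reaction energy less 15.1 kcal/mol, margin 2.0 kcal/mol. The margin is too narrow for some kinds of splitting, though, which take off about 18 kcal/mol. The 152 steps counted for this class have their median correction at -18.1 kcal/mol, and four in five of the corrections lie between -19.3 kcal/mol and -17.2 kcal/mol; this step lies inside that range. Knowing the class sharpens the estimate: take 18.1 kcal/mol off the electronic reaction energy of a further step to reach the one in free energy, margin 1.2 kcal/mol (how far that range reaches from its median); a margin here is on the correction alone, not on the reaction energy's own accuracy. On this step, by the count of molecules alone, 11.9 kcal/mol less 15.1 kcal/mol gives -3.2 kcal/mol, 2.8 kcal/mol from the computed -6.0 kcal/mol: outside the count's margin of 2.0 kcal/mol. The class's rule, worked likewise: 11.9 kcal/mol less 18.1 kcal/mol gives -6.2 kcal/mol, 0.2 kcal/mol from the computed -6.0 kcal/mol, inside the class's margin of 1.2 kcal/mol; of the two the class's rule lands nearer.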